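From `C[C:4](C)([O:6]N)[C:1](O)=[O:8]>>C[C:4]1(C)[O:8][C:1]1(O)[O:6]N` you read the bonds to be made, C1-O6 and C4-O8, and the bond to be broken, C4-O6. Two carbon-oxygen bonds form, a carbon-oxygen bond breaks and a carbon-oxygen double bond becomes a single bond: this pattern the step shares with the other members of its class, steps that start from one molecule, all from two public data sets, all recomputed alike. The class takes in which changing bonds share an atom and leaves out all else in a structure; in size the members go up to 10 non-hydrogen atoms. What is the molecule on the left? It is a neutral carboxylic acid: C1 carries the hydroxyl group and the doubly bonded O8, and it is joined to C4. What does C4 carry? Its four neighbours are two methyl carbons, O6 and C1, and it bears no hydrogen. And O6? It links C4 to the nitrogen of an amino group. Now take the last change on the list: C1-O8 drops to a single bond. What is new in the product? The new bond C4-O8 closes a three-membered ring of C1, C4 and O8. What does each reacting atom now bear? C1 has the ring oxygen O8, the hydroxyl group, C4 and O6 with its amino group, and C4 has O8, C1 and the two methyl groups. Where do the reacting atoms stand at the saddle point? There C1, O6, C4 and O8 make a ring of four atoms. The geometries come from B3LYP-D3(BJ)/def2-SVP; the barriers, electronic energies in the gas phase, count from the minimum at the reactant end of the path. -3.2 kcal/mol: by so much this step's barrier moves from M06-2X/def2-TZVP, 74.5 kcal/mol, to ωB97M-V/def2-TZVP, 71.3 kcal/mol. Among the 72 steps of its class computed alike the median move is -3.0 kcal/mol; between -3.9 kcal/mol and -2.4 kcal/mol lie eight of ten: this step lies inside that span. For a next step of this class computed alike, add the class's median to its barrier at M06-2X/def2-TZVP and allow 0.9 kcal/mol either way for the barrier at ωB97M-V/def2-TZVP: the sum lay that near in eight of ten or more of the steps counted. With nothing added this step's barriers at M06-2X/def2-TZVP and at ωB97M-V/def2-TZVP lie 3.2 kcal/mol apart; with the median added the sum reads 71.5 kcal/mol and misses by 0.2 kcal/mol: within the allowance. This step is itself among the 72 steps counted.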